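The bonds to be made and broken are read from the reaction as drawn, `C[Si](C)(C)CC[C@@:3]1([O:9]C)[N:2]=[N:1]1>>C[Si](C)(C)CC[C:3][O:9]C.[N:2]#[N:1]`: C3-N2 and C3-N1 break, and no bond forms between atoms that were apart. The step drawn here, read from left to right, is a loss of dinitrogen from a diazirine to a carbene. The reactant is a neutral molecule with no formal charge on any atom, built around a three-membered ring of C3, N1 and N2. Within that ring N1 and N2 are joined by a double bond, and each of them is tied to C3 by a single bond; neither nitrogen carries any other substituent. C3 is the one ring carbon and has no hydrogen. Outside the ring it bears two groups: a methoxy group, attached through O9, and a saturated chain of two methylene units that ends at the silicon of a trimethylsilyl group. Four bonds meet at C3: those to N1, N2, O9 and the neighbouring methylene carbon. Two methylene carbons separate C3 from silicon, and no bond of this chain or of its methyl groups stands among the bonds that change. One molecule gives two. N1 and N2 leave as dinitrogen, drawn with a triple bond between them and bonded to nothing else. C3 is now drawn with two substituents, O9 and the methylene carbon, and with no bond to nitrogen. On geometries from B3LYP-D3(BJ)/def2-SVP throughout: electronic energies in the gas phase, with barriers from the reactant at its lowest located minimum. At M06-2X/def2-TZVP this step's barrier is 31.2 kcal/mol, at ωB97M-V/def2-TZVP 29.5 kcal/mol: a move by -1.7 kcal/mol. Over 56 steps of the class, computed alike, that change has a median of -2.1 kcal/mol; its middle eight tenths run from -2.4 kcal/mol to -1.8 kcal/mol: this step lies over the upper end of that span. A next step of this class computed alike: its barrier at M06-2X/def2-TZVP plus the class's median, give or take 0.3 kcal/mol, is what to expect at ωB97M-V/def2-TZVP: it held in eight of ten or more of these steps. For this step the sum is 29.1 kcal/mol and the barrier at ωB97M-V/def2-TZVP 29.5 kcal/mol: 0.4 kcal/mol apart, outside the allowance; without the median added the miss is 1.7 kcal/mol; this step is one of the 56 steps counted.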